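`[CoH:3]<-1(<-[C-:5]#[O+])(<-[CH2:4]=[CH:1]1c1ccsc1CN[C@H]1[C@@H]([C@H]2C([C@H](C2)C1)(C)C)C)(<-[C-]#[O+])<-[C-]#[O+]`

The organic partner is a thiophene ring whose vinyl group is held side-on by Co3 through C1-C4, while the neighbouring ring carbon carries an aminomethyl link ending in a pinane cage: `[CoH:3]<-1(<-[C-:5]#[O+])(<-[CH2:4]=[CH:1]1c1ccsc1CN[C@H]1[C@@H]([C@H]2C([C@H](C2)C1)(C)C)C)(<-[C-]#[O+])<-[C-]#[O+]>>[Co:3]([CH2:4][CH2:1]c1ccsc1CN[C@@H]1C[C@@H]2C([C@@H](C2)[C@H]1C)(C)C)(<-[C-]#[O+])(<-[C-:5]#[O+])<-[C-]#[O+]`. The step is a hydride shift from cobalt to the inner carbon of a bound alkene. At the start Co3 holds three carbon monoxide ligands. The alkene and H3 complete the set on the metal. The amine nitrogen and the thiophene sulfur carry no bond to Co3 in the drawing. The end drawing shows an alkyl cobalt, bonded through C4, with its carbonyls in place. The energies and coordinates are those of a neural network potential named OrbMol v2; OrbMol v2 was fitted to ωB97M-V/def2-TZVPD, and a small network taught at that level on like steps corrected both geometries and energies. C1-H3 forms while Co3-H3 and Co3-C1 turn into an agostic contact.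

The drawing leaves several matters open. How does the alkene lie relative to Co3-H3? The alkene starts turned across the bond from Co3 to H3 and has not fully lined up at the saddle point. Where does C5 stand on the metal? On Co3, C5 starts opposite H3, and at the end it stands beside H3. Does the end form keep a contact with the metal? The drawing leaves it out, but at the end H3 and C1 are still held by Co3, an agostic contact. Which spin state applies? All three points were calculated as singlets. How many ligand arrangements entered the calculation? One arrangement of the ligands was computed. Did any other group of the molecule take part? No other reactive group of the molecule was tried.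

The travelling hydrogen comes first. At the saddle point C1-H3 is 1.61 Å, in the second minimum 1.18 Å. Co3-H3 stands at 1.50 Å in the transition structure, against 1.47 Å in the first minimum and 1.72 Å in the second minimum. The carbon framework follows. In the first minimum Co3-C1 is 2.11 Å, at the saddle point 2.11 Å, in the second minimum 2.21 Å. Co3-C4 is 2.04 Å in the transition state and 1.96 Å in the second minimum. At the saddle point C1-C4 stands at 1.41 Å; it is 1.39 Å in the first minimum and 1.50 Å in the second minimum. Carbonyl C5 comes next. In the first minimum Co3-C5 is 1.83 Å, at the saddle point 1.78 Å, in the second minimum 1.78 Å. Two angles complete the picture of the saddle point. The angle C4-Co3-H3 measures 85° in the transition state, and at the saddle point the angle Co3-H3-C1 comes to 85°.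

Barriers are counted from the starting minimum, as gas-phase electronic energy. The step carries an 8.4 kcal/mol barrier. The path began from a single starting conformer. Counted from the start, the final form is 2.4 kcal/mol higher. The second minimum then faces a barrier that comes to 6.0 kcal/mol for the way back. Zero-point energy is not part of the electronic energies, while a hydrogen moves in this step. The drawing fixed which carbon ends on cobalt, and the calculation did not choose it.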